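`FC(F)(F)[C:6](=[CH2:3])[N-:1][N+:5]#[C:8]C(F)(F)F`

Notes to self, so I can pick this step up again cold. Start with the groups. C6 carries a trifluoromethyl group and is double-bonded to C3, a methylene end; C6 is also bonded to N1, which bears the formal negative charge. N1 is bonded to N5, which bears the formal positive charge, and N5 is triply bonded to C8, the carbon with the second trifluoromethyl group. So the atoms run as an open chain, C3, C6, N1, N5, C8, with C3 at one end and C8 at the other.

The reaction as drawn: `FC(F)(F)[C:6](=[CH2:3])[N-:1][N+:5]#[C:8]C(F)(F)F>>FC(F)(F)[C:6]1=[N:1][N:5]=[C:8](C(F)(F)F)[CH2:3]1`. As drawn, from left to right, this step is a 1,5-electrocyclisation of an N-vinyl nitrile imine.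

Now read the two sides against each other. C8-C3 forms, and it is the new bond that joins the two ends of the chain. N1-C6 rises to a double bond. C6-C3 drops to a single bond. C8-N5 is drawn triple on the left and double on the right. The product as drawn has a five-membered ring and carries no formal charges. Both trifluoromethyl groups stay where they are, on C6 and C8, and C3 stays a methylene in the drawing.

The drawing says nothing about energies or about how the atoms move, so the calculation takes over from here. Two conventions for these notes. Unless the sentence names something else, read every energy as electronic energy at B3LYP-D3(BJ)/def2-SVP in the gas phase and every barrier as measured from the minimum at the reactant end of the path. Bond orders are Wiberg bond orders in the IAO basis.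

The atoms to watch along the path are C8 and C3. At 3% of the stretch of the path in which the bonds change, the electronic energy at B3LYP-D3(BJ)/def2-SVP in the gas phase is 15.4 kcal/mol above the minimum at the reactant end of the path, with C8-C3 at 2.66 Å (bond order 0.14).

Where does the transition state lie? The transition state lies at 30% of the stretch of the path in which the bonds change. How far has C8-C3 changed there? At the transition state the forming bond stands at 27% of its change in bond order; under 40% counts as early and over 60% as late, so it is early; the per cent of the stretch measures something else, the place on the way. How high is the barrier? The calculation gives a barrier of 19.4 kcal/mol above the minimum at the reactant end of the path, in electronic energy at B3LYP-D3(BJ)/def2-SVP in the gas phase. Beside it stands a barrier of 16.2 kcal/mol above the minimum at the reactant end of the path, in electronic energy at ωB97M-V/def2-TZVP//B3LYP-D3(BJ)/def2-SVP in the gas phase. The path runs in one stage.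

Where on the stretch does the forming bond reach half of its change? C8-C3 is half changed at 48% of the stretch of the path in which the bonds change.

Back to C8 and C3 once more, now at the far side of the barrier. At 98% of the stretch of the path in which the bonds change, the electronic energy at B3LYP-D3(BJ)/def2-SVP in the gas phase is 20.6 kcal/mol below the minimum at the reactant end of the path, with C8-C3 at 1.65 Å (bond order 0.96). The point at 98% of that stretch is not the path's end: its energy stands 19.2 kcal/mol above the minimum at the product end of the path. The step has a reaction energy that comes to -39.8 kcal/mol between the minima at the two ends of the path, in electronic energy at B3LYP-D3(BJ)/def2-SVP in the gas phase. B3LYP-D3(BJ)/def2-SVP puts this step's reaction energy too high: on the same geometries ωB97M-V/def2-TZVP gives -51.5 kcal/mol.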